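In `Cc1cc(C2CC2)c[n:1]c1.C[C:7](=[O:5])[O:8][OH:6]>>Cc1cc(C2CC2)c[n+:1]([O-:6])c1.C[C:7]([OH:5])=[O:8]` the bonds to be made are N1-O6 and H6-O5, and the bonds to be broken are O6-H6 and O6-O8. The step drawn here, read from left to right, is an oxidation of a pyridine at nitrogen to its N-oxide by a peracid. The pyridine, `Cc1cc(C2CC2)c[n:1]c1`, is a six-membered ring bearing a methyl group and a cyclopropyl group. N1 is bonded to two ring carbons, each of which bears a hydrogen, and it carries no substituent and no formal charge. The methyl group and the cyclopropyl group stand on the two ring carbons one atom removed from N1 on either side, with one hydrogen-bearing ring carbon between them. The peracid, `C[C:7](=[O:5])[O:8][OH:6]`, is peracetic acid. Its C7 bears a methyl group, a double bond to O5 and a single bond to O8. O8 is joined by a single bond to O6, the terminal oxygen, which bears H6. Along this open chain, C7 and O8 stand between O5 and O6. At C7 the drawing shows a change of bond type: C7-O5 drops to a single bond and O8-C7 rises to a double bond. New in `Cc1cc(C2CC2)c[n+:1]([O-:6])c1` is the N1-O6 bond: N1 now bears a formal positive charge and O6 a formal negative charge. The other product, `C[C:7](=[O:8])[OH:5]`, is acetic acid, in which O5 bears the former H6 and O8 is the carbonyl oxygen.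
Barriers from the separated molecules, in electronic energy, in the gas phase, on geometries optimised at B3LYP-D3(BJ)/def2-SVP. Between B3LYP/def2-SVP and B3LYP-D3(BJ)/def2-SVP this step's barrier moves by -2.9 kcal/mol: from 13.7 kcal/mol to 10.8 kcal/mol. The moves of 58 steps computed alike in its class have the median -2.9 kcal/mol; eight of ten are found in the span from -5.2 kcal/mol to -2.7 kcal/mol: this step lies inside that span. For a next step of this class computed alike, add the class's median to its barrier at B3LYP/def2-SVP and allow 2.3 kcal/mol either way for the barrier at B3LYP-D3(BJ)/def2-SVP: the sum lay that near in eight of ten or more of the steps counted. By themselves this step's two barriers differ by 2.9 kcal/mol; adding the median gives 10.8 kcal/mol and leaves 0.0 kcal/mol: within the allowance. This step is not among the 58 steps counted.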